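The 4-bromophenyl member is drawn as `C[C:9](=[O:7])[CH:10]=[C:1]=[O:5].Brc1ccc([C:8]#[CH:2])cc1>>C[c:9]1[o:7][cH:2][c:8](-c2ccc(Br)cc2)[c:1](=[O:5])[cH:10]1`, and the methoxymethyl member as `C[C:9](=[O:7])[CH:10]=[C:1]=[O:5].COC[C:8]#[CH:2]>>COC[c:8]1[c:1](=[O:5])[cH:10][c:9](C)[o:7][cH:2]1`.

Taken from left to right as drawn, the one reaction is a [4+2] cycloaddition of an alpha-oxoketene with an alkyne to a 4H-pyran-4-one and so is the other.

Both left-hand sides hold the same ketene partner, `C[C:9](=[O:7])[CH:10]=[C:1]=[O:5]`: a methyl group on C9, C9 double-bonded to O7 and joined to C10, and C10 double-bonded to C1, which carries O5. Beside it in each case stands an alkyne, C8 triple-bonded to C2, with a hydrogen on C2. Each right-hand side is one molecule with a six-membered ring of five carbons and one oxygen. The ring runs O7, C2, C8, C1, C10, C9 and back to O7. In both members two new bonds close it, O7-C2 and C1-C8, and no pair of atoms joined on the left is parted on the right. O7-C9 drops to a single bond, C10-C1 drops to a single bond, C9-C10 rises to a double bond, and the triple bond C2-C8 drops to a double bond.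

The one change from member to member is the group on C8. In the 4-bromophenyl member a benzene ring is bound to C8 through one ring carbon, with bromine on the ring carbon opposite. In the methoxymethyl member a methylene carbon is bound to C8, and it carries an oxygen bearing a methyl group. On both sides each group sits directly on C8, an atom whose bonds change: an alkyne carbon on the left, and on the right a ring carbon holding the new C1-C8 bond. The bromine and the methoxy oxygen stand further off.

Which member has the lower, that is the more negative, reaction energy is said only for differences above 1.0 kcal/mol; one definition serves both members: right-hand side less left-hand side, taken between the separate, relaxed molecules of the two sides; reactants and products keep their gas-phase structures, and the solvent model is applied to these in a single-point calculation; only the medium changes; the reaction energies stay electronic and at B3LYP-D3(BJ)/def2-SVP.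

Taken in the gas phase, the reaction energy is -62.3 kcal/mol in the 4-bromophenyl member's case and -67.1 kcal/mol in the methoxymethyl member's: the methoxymethyl member is lower in reaction energy by 4.8 kcal/mol.

In a conductor-like polarizable continuum model of acetonitrile the 4-bromophenyl member shows a reaction energy of -61.2 kcal/mol, the methoxymethyl member one of -64.8 kcal/mol; the difference comes to 3.6 kcal/mol, and the lower value belongs to the methoxymethyl member.

Run the methoxymethyl member's reaction forwards and the 4-bromophenyl member's backwards, on paper: the energy of that exchange is the methoxymethyl member's reaction energy less the 4-bromophenyl member's.

Between the gas phase and the conductor-like model of acetonitrile the shifts in reaction energy are +1.1 kcal/mol for the 4-bromophenyl member, +2.3 kcal/mol for the methoxymethyl member; the difference reads -4.8 kcal/mol in the gas phase and -3.6 kcal/mol in the conductor-like model of acetonitrile and so changes by 1.2 kcal/mol.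

For 333 pairs from 229 reactions of the class, the median sizes are 0.9 kcal/mol for the shift of a reaction energy and 0.4 kcal/mol for the change of a difference; in eight pairs out of ten the change stays at 1.1 kcal/mol or less; 217 pairs can be ranked in the gas phase, and in the conductor-like model of acetonitrile the ranking is unchanged in 196, reversed in 1 and lost, as too close, in 20; this pair is part of that count.

On a further pair from this class, estimate the difference in the conductor-like model of acetonitrile by the one in the gas phase; eight times out of ten the two lie within 1.1 kcal/mol; the ranking is kept in 196 of 217 ranked pairs; one reaction energy alone shifts by 0.9 kcal/mol in the median, at least double the 0.4 kcal/mol of a difference; whether the continuum model is right in itself, these counts do not say.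

This pair's own difference changes by 1.2 kcal/mol between the two settings, outside the rule's 1.1 kcal/mol; in the gas phase as in the conductor-like model of acetonitrile, the lower reaction energy belongs to the methoxymethyl member.

How often such an estimate holds was counted on some computed cases of the class; for further cases it may hold less often.

On the same geometries the more reliable ωB97M-V/def2-TZVP gives gas-phase reaction energies of -55.6 kcal/mol for the 4-bromophenyl member and -59.8 kcal/mol for the methoxymethyl member.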